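Two bonds have to break in `CCC[C@@:3]1(C)[CH2:8][N:1]1[N:2]=O>>CCC[C:3](C)=[CH2:8].O=[N+:2]=[N-:1]`: C3-N1 and C8-N1, and the drawing joins no new pair of atoms. The reactant holds a three-membered ring. C3 is the ring carbon with the methyl and propyl groups, C8 is the methylene end, and N1 carries the nitroso group through N2. Once N1 is gone, C3-C8 rises to a double bond, which gives `C=C(C)CCC`. N1-N2 rises to a double bond as well, and those two nitrogens and the oxygen leave as `[N-]=[N+]=O`.

The step drawn here, read from left to right, is a cheletropic loss of nitrous oxide from an N-nitrosoaziridine.

Open questions for these notes: how high is the climb to the saddle point? From which zero does that number start? How far does it move with the level, and with the medium around the molecule? Where does the step end up in energy?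

Ground rule for everything below: energies are given in electronic energy at ωB97M-V/def2-TZVP//B3LYP-D3(BJ)/def2-SVP in the gas phase, unless something else is named, and a barrier is counted from the reactant at its lowest located minimum. Counted that way, the calculation has a barrier of 23.7 kcal/mol in electronic energy above the reactant at its lowest located minimum at ωB97M-V/def2-TZVP//B3LYP-D3(BJ)/def2-SVP in the gas phase.

Now the zero. The path has its own reactant end, and that minimum is a starting point in its own right. From there, the same saddle point carries a barrier of 23.5 kcal/mol in electronic energy above the minimum at the reactant end of the path at ωB97M-V/def2-TZVP//B3LYP-D3(BJ)/def2-SVP in the gas phase.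

Next, hold the structures still and swap the level. Keeping the structures of the saddle point and of the minima on both sides as B3LYP-D3(BJ)/def2-SVP gave them, the barrier in electronic energy above the reactant at its lowest located minimum in the gas phase is 21.2 kcal/mol at B3LYP-D3(BJ)/def2-SVP, 25.9 kcal/mol at PBE0-D3(BJ)/def2-SVP, 21.9 kcal/mol at PBE0-D3(BJ)/def2-TZVP and 23.7 kcal/mol at ωB97M-V/def2-TZVP. Set against the level that made the geometries, in electronic energy in the gas phase, the change from B3LYP-D3(BJ)/def2-SVP to PBE0-D3(BJ)/def2-SVP//B3LYP-D3(BJ)/def2-SVP raises the barrier, counted from the reactant at its lowest located minimum, by 4.7 kcal/mol. Against that same reference, in electronic energy in the gas phase, the change from B3LYP-D3(BJ)/def2-SVP to PBE0-D3(BJ)/def2-TZVP//B3LYP-D3(BJ)/def2-SVP moves the barrier, counted from the reactant at its lowest located minimum, by 0.7 kcal/mol, which counts as about the same.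

Last, the medium, where three continuum treatments are on hand. Going from the gas phase to a conductor-like polarizable continuum model of acetonitrile at B3LYP-D3(BJ)/def2-SVP, in electronic energy, lowers the barrier, counted from the reactant at its lowest located minimum, by 3.7 kcal/mol. With the other model of that solvent, going from the gas phase to the SMD (solvation model based on density) continuum model of acetonitrile at B3LYP-D3(BJ)/def2-SVP, in electronic energy, lowers the barrier, counted from the reactant at its lowest located minimum, by 3.4 kcal/mol. For the third treatment, going from the gas phase to a conductor-like polarizable continuum model of toluene at B3LYP-D3(BJ)/def2-SVP, in electronic energy, lowers the barrier, counted from the reactant at its lowest located minimum, by 1.8 kcal/mol.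

Where does the step lead? The step has a -24.7 kcal/mol reaction energy in electronic energy between the minima at the two ends of the path at ωB97M-V/def2-TZVP//B3LYP-D3(BJ)/def2-SVP in the gas phase. It also has a -27.1 kcal/mol reaction energy in electronic energy between the minima at the two ends of the path at B3LYP-D3(BJ)/def2-SVP in the gas phase.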